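`C=[CH:5][OH:4].N/[CH:2]=[CH:3]\O`

Let us draw the ring in which the bonds change: four atoms, C3, C5, O4 and C2. Two of them, C5 and O4, come from the enol `C=[CH:5][OH:4]`, where O4 is the hydroxyl oxygen on the vinylic carbon C5. The other two, C2 and C3, are the doubly bonded carbons of `N/[CH:2]=[CH:3]\O`; C2 bears the amino group and C3 bears a hydroxyl group of its own. The product we write as `C=[CH:5][CH:3](O)[CH:2](N)[OH:4]`.

Now we read off the bookkeeping. C3-C5 forms, and with it the vinyl group sits on C3. C2-O4 forms, and the hydroxyl group sits on C2, next to the nitrogen. C5-O4 breaks. C3-C2 drops to a single bond. In sum, a vinyl group and a hydroxyl group add across the double bond of the second reactant, and the vinyl carbon gives up its oxygen. Three bonds form or break inside a four-membered ring, and that leaves us with questions. How long is each of them at the saddle point? Which of the two new bonds has come further there? How much of the old carbon-oxygen bond remains?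

For the geometry, the calculation gives lengths of 1.55 Å for C3-C5 and 2.27 Å for C2-O4 and 1.77 Å for C5-O4 at the transition state. To turn lengths into shares of change we need a convention: charges are IAO charges and bond orders are Wiberg bond orders in the IAO basis, at B3LYP-D3(BJ)/def2-SVP on the data set's geometries. On the two new bonds, C3-C5 is further along than C2-O4 at the transition state: C3-C5 stands at 89% of its change in bond order at the transition state, and C2-O4 stands at 24% of its change in bond order. For the breaking bond, C5-O4 stands at 55% of its change in bond order. What of the former double bond? The calculation gives C3-C2 with a bond order of 1.04.

The hydroxyl group hangs between its two carbons in this picture, and we ask what charge its oxygen and the receiving carbon carry. The calculation gives a charge of -0.70 e on O4 and a charge of 0.13 e on C2.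

Does the saddle point look like the reactants or like the product? Here on average the three forming and breaking bonds stand at 56% of their change in bond order at the transition state, and the transition state is central.

Now the energies, and a word on conventions before any of them: what follows is electronic energy at B3LYP-D3/TZVP in the gas phase wherever nothing else is named, with each barrier counted from the separate reactants, each as the data set optimised it on its own. The RGD1 data set gives the energies, at B3LYP-D3/TZVP; ours, on the set's geometries, are the bond orders and charges, at B3LYP-D3(BJ)/def2-SVP; the set assigned the saddle point to this reaction with a trained classifier, and it reports no path followed from it at a DFT level. How high is the climb? The calculation gives a barrier of 41.0 kcal/mol in electronic energy at B3LYP-D3/TZVP in the gas phase (above the separate reactants, each as the data set optimised it on its own). How do the two sides compare? The calculation gives a -21.7 kcal/mol reaction energy in electronic energy at B3LYP-D3/TZVP in the gas phase (between the molecules of the two sides, each as the data set optimised it on its own). For the way back, the calculation gives a reverse barrier in electronic energy at B3LYP-D3/TZVP in the gas phase (above the product as the data set optimised it on its own) that comes to 62.7 kcal/mol. A second calculation, at the more reliable ωB97M-V/def2-TZVP//B3LYP-D3(BJ)/def2-SVP and with each molecule at its lowest located minimum, gives this step a forward barrier of 48.9 kcal/mol.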